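The methylthio member is drawn as `COC(=O)[C:9]1=[CH:2][C@H:5]2C[C@@](C)(SC)[C@@H:1]1[O:4][C:7]2=O>>COC(=O)[C:9]1=[CH:1][C@](C)(SC)C[CH:5]=[CH:2]1.O=[C:7]=[O:4]`, the trifluoromethyl member as `COC(=O)[C:9]1=[CH:2][C@H:5]2C[C@@](C)(C(F)(F)F)[C@@H:1]1[O:4][C:7]2=O>>COC(=O)[C:9]1=[CH:1][C@](C)(C(F)(F)F)C[CH:5]=[CH:2]1.O=[C:7]=[O:4]`. One class holds both reactions shown: taken from left to right as drawn, either one is a retro-Diels-Alder loss of carbon dioxide from the bicyclic adduct of a 2-pyrone and an alkene.

One group is exchanged between the two structures: the methylthio member carries a methylthio group where the trifluoromethyl member carries a trifluoromethyl group. On the left-hand side of each reaction stands one molecule, a bicyclic lactone. Its six-membered carbocycle runs through C1, C9, C2 and C5 and also holds a methylene group and a quaternary carbon; a bridge of O4 and C7 spans C1 and C5, C7 bears a carbonyl oxygen, and C9 bears the methyl ester group. The right-hand side holds two molecules: carbon dioxide, made up of C7, O4 and the carbonyl oxygen of C7, and a six-membered ring with two carbon-carbon double bonds.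

In both members C5-C7 breaks and C1-O4 breaks. C5-C2 rises to a double bond, C9-C1 rises to a double bond and O4-C7 rises to a double bond, while C2-C9 drops to a single bond.

The exchanged group sits on the quaternary carbon, beside a methyl group. On the left-hand side that carbon is bonded to C1, an atom whose bonds change, and the methylene group separates it from C5. On the right-hand side the group stands next to C1, now a doubly bonded ring atom, and the methylene group again separates its carbon from C5.

The four numbers rest on the structures optimised at B3LYP-D3(BJ)/def2-SVP; reaction energies are ranked with their signs, the more negative being the lower, and not ranked at 1.0 kcal/mol or less apart; both reaction energies are defined alike: the difference between the separate, relaxed molecules of the two sides, with the left-hand side subtracted; what is compared throughout is the electronic reaction energy in the gas phase. The methylthio member has a reaction energy of -4.6 kcal/mol at M06-2X/def2-TZVP, the trifluoromethyl member one of -5.5 kcal/mol: too close to call, the difference being 0.9 kcal/mol. At ωB97M-V/def2-TZVP, -2.1 kcal/mol is computed as the reaction energy of the methylthio member, -3.5 kcal/mol as that of the trifluoromethyl member, so that the trifluoromethyl member lies 1.4 kcal/mol lower. The trifluoromethyl member's reaction energy less the methylthio member's equals the energy of an exchange on paper, in which the trifluoromethyl member's reaction runs forwards and the methylthio member's backwards. As the level changes, the methylthio member's reaction energy shifts by +2.5 kcal/mol, the trifluoromethyl member's by +2.0 kcal/mol; the difference reads -0.9 kcal/mol at M06-2X/def2-TZVP and -1.4 kcal/mol at ωB97M-V/def2-TZVP and so changes by 0.5 kcal/mol. From 117 reactions of this class 115 pairs were formed and counted: a pair's difference changes by a median of 0.2 kcal/mol, against 1.5 kcal/mol for a reaction energy alone, both as sizes; in eight pairs out of ten the change is 0.4 kcal/mol or less; of 62 pairs with a lower member at M06-2X/def2-TZVP, that member is still the lower at ωB97M-V/def2-TZVP in 58, the other one in none, and the call is too close in 4; this pair was itself counted for the class. For a pair of the class that was not counted, estimate the difference at ωB97M-V/def2-TZVP by the one at M06-2X/def2-TZVP; eight times out of ten the two lie within 0.4 kcal/mol; in 58 of the 62 ranked pairs the lower member stays the same; single reaction energies are shifted at least twice as much, 1.5 kcal/mol against 0.2 kcal/mol in the median; the counts compare one setting with the other and give no verdict on either level. Held against that rule, this pair's difference changes by 0.5 kcal/mol, outside the rule's 0.4 kcal/mol; at M06-2X/def2-TZVP no lower member can be named, while at ωB97M-V/def2-TZVP the trifluoromethyl member lies lower.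

How often such an estimate holds was counted on some computed cases of the class; for further cases it may hold less often.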